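`COC(=O)CC[C:1](=[O:6])[CH2:4][SiH3:5]>>COC(=O)CC[C:1]([O:6][SiH3:5])=[CH2:4]`

`c1coc(C[C:1](=[O:6])[CH2:4][SiH3:5])c1>>c1coc(C[C:1]([O:6][SiH3:5])=[CH2:4])c1`

The two reactions drawn here belong to one class: read from left to right, each is a 1,3-shift of a silyl group from carbon to oxygen.

The reacting core is the same in both reactions. In the (methoxycarbonyl)methyl member and in the 2-furyl member alike, the reactant is a ketone: C1 carries the carbonyl oxygen O6 and the methylene carbon C4, and C4 bears a silyl group through Si5. In one step, the Si5-O6 bond forms and the Si5-C4 bond breaks, while C4-C1 rises to a double bond and C1-O6 drops to a single bond. The third substituent of C1 is a methylene group, unlabelled and drawn alike on both sides of each reaction. The one group that is changed is bonded to this methylene, one atom removed from C1. In the (methoxycarbonyl)methyl member it is a methylene unit carrying a methyl ester, which places a chain of two methylene groups between C1 and the ester carbonyl. In the 2-furyl member it is a furan ring, five-membered with one ring oxygen, joined through the ring carbon beside that oxygen. Each product is a silyl enol ether with a terminal methylene at C4 and the silyl group on O6. The ester of the (methoxycarbonyl)methyl member and the furan ring of the 2-furyl member stand unchanged in the products.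

The level B3LYP-D3(BJ)/def2-SVP and the gas phase apply to every barrier here; gaps of 1.0 kcal/mol or less are left uncalled; the two barriers have the same kind of zero: the reactant at its lowest located minimum; no structure is optimised anew for the other kind of energy: geometries and harmonic frequencies are those of B3LYP-D3(BJ)/def2-SVP; a free energy here means 298.15 K and an ideal gas at 1 atm for every molecule.

The (methoxycarbonyl)methyl member comes to a barrier of 32.2 kcal/mol in electronic energy, the 2-furyl member to one of 33.8 kcal/mol: the two lie 1.6 kcal/mol apart, and the (methoxycarbonyl)methyl member has the lower barrier.

In free energy one finds a barrier of 32.6 kcal/mol for the (methoxycarbonyl)methyl member and of 33.5 kcal/mol for the 2-furyl member: the two lie 0.9 kcal/mol apart, too close to call.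

The barriers move by +0.4 kcal/mol for the (methoxycarbonyl)methyl member and by -0.3 kcal/mol for the 2-furyl member between electronic energy and free energy; the gap, the 2-furyl member's barrier less the (methoxycarbonyl)methyl member's, goes from +1.6 kcal/mol to +0.9 kcal/mol: a move of 0.7 kcal/mol.

Over 196 counted pairs, made of 185 reactions of this class, a barrier's move has a median size of 0.4 kcal/mol, a gap's move one of 0.5 kcal/mol, and eight of ten gaps move by no more than 0.9 kcal/mol; the order that is called in electronic energy, in 127 pairs, stands in free energy in 105, is turned round in none and is too close to call in 22; this pair is among those counted.

Should a further pair of this class come up, what the gap is in electronic energy serves as the estimate in free energy, and eight of ten stay within 0.9 kcal/mol of that; a barrier by itself moves by 0.4 kcal/mol in the median, no further than a gap (0.5 kcal/mol); what is counted is what the change of the kind of energy does to a pair's gap, not the error of the harmonic treatment.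

Worked on this pair: a move of 0.7 kcal/mol, within the allowance of 0.9 kcal/mol; the order of the two is called in electronic energy and too close to call in free energy.

How often such an estimate holds was counted on some computed cases of the class; for further cases it may hold less often.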